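In `C[C:1](=[O:6])[O:5][C@H:2](c1ccco1)[CH2:7]C=O`, C2 carries a furan ring and the acetate oxygen O5, and its neighbour C7 carries H7 and an aldehyde group. C1 is the acetate carbonyl carbon, and O6 is the carbonyl oxygen on it. The methyl group on C1 stands outside the reacting atoms.

The step as drawn is `C[C:1](=[O:6])[O:5][C@H:2](c1ccco1)[CH2:7]C=O>>C[C:1]([OH:6])=[O:5].O=C/[CH:7]=[CH:2]/c1ccco1`.

The step drawn here, read from left to right, is an ester pyrolysis (syn elimination of an acid from a carboxylic or carbonic ester).

What must change can be read off the two sides. H7-O6 forms, while H7-C7 and C2-O5 break. In the drawing, C7-C2 rises to a double bond, O5-C1 rises to a double bond and C1-O6 drops to a single bond. The atoms H7, O6, C1, O5, C2 and C7 make up a ring of six atoms at the transition state.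

From these structures the forecaster pictured one cyclic transition state and no intermediate, so that the path would run in a single stage. The forecaster reasoned that the furan ring on C2 would stabilize a partial positive charge there, so that C2-O5 would change before H7-C7. The forecaster expected the furan ring and the aldehyde group to lower the barrier somewhat. The forecaster judged that the transition state would be central, with the hydrogen transfer and the carbon-oxygen cleavage both under way there.

What follows is electronic energy at B3LYP-D3(BJ)/def2-SVP in the gas phase, with each barrier counted from the minimum at the reactant end of the path, wherever nothing else is named. By bond order is meant the Wiberg bond order in the IAO basis. The atoms to watch on the climb are H7, O6 and O5. At 1% of the stretch of the path in which the bonds change, the electronic energy at B3LYP-D3(BJ)/def2-SVP in the gas phase is 9.3 kcal/mol above the minimum at the reactant end of the path, with H7-O6 at 1.89 Å (bond order 0.04), H7-C7 at 1.10 Å (0.86), C2-O5 at 1.52 Å (0.85).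

How many stages does the path pass through? The blind forecast that the path would run in one stage holds: the path runs in one stage.

How high is the climb? The calculation gives a barrier of 36.1 kcal/mol above the minimum at the reactant end of the path, in electronic energy at ωB97M-V/def2-TZVP//B3LYP-D3(BJ)/def2-SVP in the gas phase. The path itself has a barrier of 29.2 kcal/mol above the minimum at the reactant end of the path, in electronic energy at B3LYP-D3(BJ)/def2-SVP in the gas phase. The blind forecast of 34.0 kcal/mol for the barrier in electronic energy above the minimum at the reactant end of the path at B3LYP-D3(BJ)/def2-SVP in the gas phase turned out 4.8 kcal/mol too high.

Where does the transition state lie? 61% of the stretch of the path in which the bonds change lies before the transition state. The blind forecast that the transition state would be central holds: judged by how far the bond changes have come at the transition state, 53% on average (under 40% early, over 60% late), the transition state is central; the per cent of the stretch says where it lies on the way, which is another measure.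

Do C2-O5 and H7-C7 change together? C2-O5 has made half of its change by 57% of the stretch of the path in which the bonds change, and H7-C7 has made half of its change by 61% of that stretch. For H7, H7-O6 and H7-C7 are about equally far along at the transition state. The blind forecast that C2-O5 would change before H7-C7 along the path stays open: the calculation does not settle it.

On the descent the atoms to look at are again H7 and O5. At 96% of the stretch of the path in which the bonds change, the electronic energy at B3LYP-D3(BJ)/def2-SVP in the gas phase is 14.8 kcal/mol above the minimum at the reactant end of the path, with H7-O6 at 0.99 Å (bond order 0.74), H7-C7 at 1.79 Å (0.09), C2-O5 at 2.17 Å (0.11). From the point at 96% of that stretch the energy has 25.3 kcal/mol yet to fall to the minimum at the product end of the path. The step has a reaction energy that comes to -10.5 kcal/mol between the minima at the two ends of the path, in electronic energy at B3LYP-D3(BJ)/def2-SVP in the gas phase. With the geometries unchanged, a better level, ωB97M-V/def2-TZVP, gives this step a reaction energy of -3.1 kcal/mol.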